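The bonds at issue in `O=[C:5]1[CH:6]=[CH:8][C@@:4]1(F)c1ccco1>>O=[C:5]=[CH:6]/[CH:8]=[C:4](/F)c1ccco1` are C5-C4, C5-C6, C8-C4 and C6-C8. The step drawn here, read from left to right, is an electrocyclic ring opening of a cyclobutenone to a vinylketene.

The reactant `O=[C:5]1[CH:6]=[CH:8][C@@:4]1(F)c1ccco1` is built on a four-membered ring of carbon atoms, which taken around the ring are C5, C6, C8 and C4. C5 is the carbonyl carbon and bears the oxygen outside the ring. C6 and C8 each carry one hydrogen and are joined by the double bond of the ring. C4 is the saturated ring atom: within the ring it is bonded to C5 and C8, and outside the ring to a fluorine and to a furan ring, attached through the furan carbon next to the furan oxygen. With four different substituents, C4 is a stereocentre, and the reactant is drawn as one enantiomer. The carbonyl carbon and the carbon that bears fluorine and furan are therefore neighbours, linked by the single bond C5-C4.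

Of the four bonds, only C5-C4 breaks, and no pair of atoms unbonded in the reactant forms a bond. The other three stay between the same atoms and change order: C5-C6 rises to a double bond, C8-C4 rises to a double bond, and C6-C8 drops to a single bond. The furan ring is drawn alike on both sides, and none of its bonds is among the four.

The product `O=[C:5]=[CH:6]/[CH:8]=[C:4](/F)c1ccco1` is an open chain. New in it are the double bond C5-C6, adjacent to the existing one from the oxygen to C5, and the double bond C8-C4. C5 now bears two double bonds and no third neighbour; C4 is a doubly bonded carbon, and the stereocentre of the reactant is gone. Across C8-C4 the product is drawn with the fluorine trans to C6 and the furan ring cis to C6.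

In this class one molecule passes through the saddle point; level, geometries and harmonic frequencies: B3LYP-D3(BJ)/def2-SVP; an ideal gas, 298.15 K, 1 atm; barriers count from the minimum at the reactant end of the path. Added here are the changes in zero-point energy and thermal enthalpy and the entropy term, which is minus the temperature times the change in entropy. The barrier goes from 21.3 kcal/mol in electronic energy to 19.7 kcal/mol in free energy: by -1.6 kcal/mol. 96 reactions counted for the class: a median correction of -1.4 kcal/mol, four in five between -2.0 kcal/mol and -1.0 kcal/mol; here it lies inside that range. Taking 1.4 kcal/mol off the electronic barrier of each of these reactions gave the one in free energy to within 0.6 kcal/mol in at least four cases in five: the margin to keep. What the median correction gives here, 19.9 kcal/mol, misses the computed 19.7 kcal/mol by 0.2 kcal/mol: inside the margin.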